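`C1CC1[N+:2](=[CH2:5])[O-:3].COC[C:7]#[CH:9]>>COC[C:7]1=[CH:9][O:3][N:2](C2CC2)[CH2:5]1`

`C=CC[N+:2](=[CH2:5])[O-:3].COC[C:7]#[CH:9]>>C=CC[N:2]1[CH2:5][C:7](COC)=[CH:9][O:3]1`

As drawn, from left to right, either reaction is a 1,3-dipolar cycloaddition of a nitrone to an alkyne.

The single change between the two structures is the group on N2: a cyclopropyl ring in the cyclopropyl member, an allyl chain in the allyl member. Everything else in the two drawings is shared. Each nitrone is a three-atom unit, with O3 on N2 and N2 double-bonded to the methylene carbon C5; N2 carries a formal plus and O3 a formal minus. The partner in both reactions is methyl propargyl ether, a terminal alkyne: C9 carries the hydrogen, and C7 carries the methoxymethyl group. Two bonds form, C5-C7 and O3-C9. C5-N2 drops to a single bond, C7-C9 goes from triple to double, and the formal charges disappear. The changed group stands on N2, which gains no new bond itself but is bonded directly to C5 and O3, the two nitrone atoms that do. The cyclopropyl ring and the carbon-carbon double bond of the allyl group stay untouched. Each product is a ring of five atoms, in the order O3, N2, C5, C7, C9, with its cyclopropyl or allyl group still on N2.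

No lower barrier is named where the two lie within 1.0 kcal/mol; no structure is optimised anew in the solvent model: the geometries are the gas-phase ones; a barrier means, for both members, the height above the separated molecules; the barriers are given in electronic energy, all of them at B3LYP-D3(BJ)/def2-SVP.

In the gas phase, the cyclopropyl member has a barrier of 8.7 kcal/mol and the allyl member one of 5.4 kcal/mol; between the two lies a gap of 3.3 kcal/mol, the allyl member being the lower.

The cyclopropyl member's barrier stands at 11.2 kcal/mol and the allyl member's at 9.1 kcal/mol in a conductor-like polarizable continuum model of acetonitrile; the gap is 2.1 kcal/mol, and the lower barrier is the allyl member's.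

Going from the gas phase to the conductor-like model of acetonitrile, the barrier of the cyclopropyl member moves by +2.5 kcal/mol, that of the allyl member by +3.7 kcal/mol; taken as the allyl member's barrier less the cyclopropyl member's, the gap is -3.3 kcal/mol in the gas phase and -2.1 kcal/mol in the conductor-like model of acetonitrile, a move of 1.2 kcal/mol.

With 266 pairs of 274 reactions of this class counted, 4.0 kcal/mol is the median size of a barrier's move and 0.4 kcal/mol that of a gap's; eight of ten gaps move by 0.8 kcal/mol or less; of the 183 pairs whose gap is called in the gas phase, the order in the conductor-like model of acetonitrile is the same in 162, the reverse in 1 and too close to call in 20; this pair is among those counted.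

Turning to a further pair of the class, carry the gap over from the gas phase to the conductor-like model of acetonitrile unchanged and allow 0.8 kcal/mol, which covers eight cases of ten; a single barrier is another matter: its median move, 4.0 kcal/mol, is at least twice the gap's, 0.4 kcal/mol; none of these numbers says how accurate the continuum model is.

Here the gap moves by 1.2 kcal/mol, which is beyond the allowance of 0.8 kcal/mol; the pair's order holds: the allyl member has the lower barrier in the gas phase and in the conductor-like model of acetonitrile.

How often such an estimate holds was counted on some computed cases of the class; for further cases it may hold less often.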